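`[CH2:8]=[NH+:3][CH2-:2].C[C:7](C)=[CH:4]C(F)F`

The question: in one reaction of a dipole with an alkene, four members differ in the group on C4, so how high is the barrier of each, and which other quantity changes from member to member along with it?

The ring in which the bonds change has five atoms, C2, N3, C8, C7 and C4 in turn, three from the dipole and two from the alkene. The difluoromethyl member shows it as drawn: `[CH2:8]=[NH+:3][CH2-:2].C[C:7](C)=[CH:4]C(F)F>>C[C:7]1(C)[CH2:8][NH:3][CH2:2][C@@H:4]1C(F)F`. The dipole `[CH2:8]=[NH+:3][CH2-:2]` carries a formal positive charge on N3 and a formal negative charge on C2, with a double bond from N3 to C8. The alkene `C[C:7](C)=[CH:4]C(F)F` has its double bond between C7, which bears two methyl groups, and C4, which bears one hydrogen and the group that varies. Two bonds form: C8-C7 and C2-C4. C8-N3 drops to a single bond, and C7-C4 drops to a single bond. The product `C[C:7]1(C)[CH2:8][NH:3][CH2:2][C@@H:4]1C(F)F` is a neutral ring of five atoms with one nitrogen, N3, and the two methyl groups and the varied group stand on the neighbouring ring atoms C7 and C4.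

All four members share this dipole, the two methyl groups on C7 and the two forming bonds. What differs stands directly on C4, a reacting atom and the partner of C2. In three members a carbon joins the group to C4: the difluoromethyl member has two fluorines on that carbon, the trifluoromethyl member has three, and the cyanomethyl member has none, its cyano group standing on a methylene next to C4. In the trifluoromethoxy member an oxygen joins the group to C4, and the three fluorines stand on the carbon beyond that oxygen. The ring at the transition state has five atoms in every member.

For the energies, here the level is ωB97M-V/def2-TZVP//B3LYP-D3(BJ)/def2-SVP in the gas phase, energies are told in electronic energy and a barrier is measured from the separated molecules, save where something else is named. How high is each barrier? In rising order of the barrier in electronic energy above the separated molecules at ωB97M-V/def2-TZVP//B3LYP-D3(BJ)/def2-SVP in the gas phase: the trifluoromethyl member, -2.2 kcal/mol, and the cyanomethyl member, -1.9 kcal/mol, and the difluoromethyl member, -1.7 kcal/mol, about the same; the trifluoromethoxy member, 2.7 kcal/mol. The series covers a range of 4.9 kcal/mol between the lowest and the highest value of the barrier in electronic energy above the separated molecules at ωB97M-V/def2-TZVP//B3LYP-D3(BJ)/def2-SVP in the gas phase in the series.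

Does the reaction energy change along with the barrier? The overall reaction comes with a reaction energy for the difluoromethyl member of -74.1 kcal/mol in electronic energy between the separate, relaxed molecules of the two sides at ωB97M-V/def2-TZVP//B3LYP-D3(BJ)/def2-SVP in the gas phase and with a reaction energy for the cyanomethyl member of -72.4 kcal/mol in electronic energy between the separate, relaxed molecules of the two sides at ωB97M-V/def2-TZVP//B3LYP-D3(BJ)/def2-SVP in the gas phase. The other two come with a reaction energy for the trifluoromethyl member of -73.4 kcal/mol in electronic energy between the separate, relaxed molecules of the two sides at ωB97M-V/def2-TZVP//B3LYP-D3(BJ)/def2-SVP in the gas phase and with a reaction energy for the trifluoromethoxy member of -72.9 kcal/mol in electronic energy between the separate, relaxed molecules of the two sides at ωB97M-V/def2-TZVP//B3LYP-D3(BJ)/def2-SVP in the gas phase.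

The next quantity is the distance across each forming bond at the saddle point. How long is C8-C7 in each member? In rising order of the length of C8-C7 at the transition state: the cyanomethyl member, 2.44 Å; the trifluoromethoxy member, 2.50 Å, and the trifluoromethyl member, 2.51 Å, and the difluoromethyl member, 2.52 Å, about the same. And how long is C2-C4? In rising order of the length of C2-C4 at the transition state: the trifluoromethoxy member, 2.43 Å; the cyanomethyl member, 2.51 Å, and the difluoromethyl member, 2.52 Å, about the same; the trifluoromethyl member, 2.56 Å.

Distances alone leave open how much bonding has developed. By bond order is meant the Wiberg bond order in the IAO basis, at B3LYP-D3(BJ)/def2-SVP. Where on the path do the four saddle points stand? The transition state is early in all four members. How far have the forming bonds come in each member? The two forming bonds have made 22% of their change in bond order on average at the transition state of the difluoromethyl member, and the two forming bonds have made 26% of their change in bond order on average at the transition state of the cyanomethyl member. Likewise, the two forming bonds have made 21% of their change in bond order on average at the transition state of the trifluoromethyl member, and the two forming bonds have made 25% of their change in bond order on average at the transition state of the trifluoromethoxy member.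

Which of the two new bonds has come further in each member? At the transition state of the difluoromethyl member, C8-C7 and C2-C4 are about equally far along, and at the transition state of the cyanomethyl member, C8-C7 and C2-C4 are about equally far along. Also, C8-C7 and C2-C4 are about equally far along at the transition state of the trifluoromethyl member, and at the transition state of the trifluoromethoxy member, C2-C4 and C8-C7 are about equally far along.

How evenly do the two bonds change, put as one number for each member? The calculation assigns a synchronicity of 0.96 at the transition state of the difluoromethyl member and a synchronicity of 0.97 at the transition state of the cyanomethyl member. The remaining pair shows a synchronicity of 0.92 at the transition state of the trifluoromethyl member and a synchronicity of 0.99 at the transition state of the trifluoromethoxy member.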